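`O=[C:4]1[CH2:1][C@:2](c2ccco2)(C(F)(F)F)[O:9]1`

Which bonds among C1, C2, C4 and O9 have to be broken and made in `O=[C:4]1[CH2:1][C@:2](c2ccco2)(C(F)(F)F)[O:9]1>>O=[C:4]=[O:9].FC(F)(F)[C:2](c1ccco1)=[CH2:1]`?

The step drawn here, read from left to right, is a loss of carbon dioxide from a beta-lactone ([2+2] cycloreversion to an alkene).

C1-C4 and C2-O9 have to break, and these two bonds share no atom. The other two ring bonds, C1-C2 and O9-C4, stay in place, and each rises to a double bond. No bond forms between atoms that stand apart in the reactant.

The reactant `O=[C:4]1[CH2:1][C@:2](c2ccco2)(C(F)(F)F)[O:9]1` is a single neutral molecule with a four-membered ring of three carbons and one oxygen. C4 is the carbonyl carbon: it bears an unlabelled exocyclic oxygen and is bound to the ring oxygen O9 and to C1. C1 is a methylene group with two hydrogens, lying between C4 and C2. C2 is a quaternary stereocentre, bound to C1 and O9 and bearing a trifluoromethyl group and a furan ring. The furan is attached through the ring carbon next to its oxygen, and none of its atoms carries a label. O9 links C2 to C4, which makes the ring a cyclic ester.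

The products are two neutral molecules. One is carbon dioxide, `O=[C:4]=[O:9]`, in which C4 bears two doubly bound oxygens, O9 and the former carbonyl oxygen. The other is the alkene `[CH2:1]=[C:2](c1ccco1)C(F)(F)F`, in which C1 is a methylene end and C2 bears the furan ring and the trifluoromethyl group and is a stereocentre no longer.

Both barriers are electronic energies in the gas phase, counted from the reactant at its lowest located minimum, on geometries from B3LYP-D3(BJ)/def2-SVP.

+0.2 kcal/mol: by so much this step's barrier moves from M06-2X/def2-TZVP, 38.8 kcal/mol, to ωB97M-V/def2-TZVP, 39.0 kcal/mol.

In its class, 166 steps computed alike, the same change comes to -0.6 kcal/mol in the median and to between -1.2 kcal/mol and 0.0 kcal/mol in eight of ten: this step lies over the upper end of that span.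

A next step of this class computed alike: its barrier at M06-2X/def2-TZVP plus the class's median, give or take 0.6 kcal/mol, is what to expect at ωB97M-V/def2-TZVP: it held in eight of ten or more of these steps.

For this step the sum did not come within the allowance: 38.2 kcal/mol, 0.8 kcal/mol from its barrier at ωB97M-V/def2-TZVP.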